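`COC/[CH:3]=[CH:6]/[C:9](C)(C)[O:1][C:5]#[N:8]`

Start with what you can read off the drawing. C9 carries two methyl groups and O1, and it is joined to C6. O1 in turn is joined to C5, the carbon of the cyano group, and N8 is the nitrogen of that group. C6 is double-bonded to C3, and C3 carries a methoxymethyl group and one hydrogen. Here is the whole change as drawn: `COC/[CH:3]=[CH:6]/[C:9](C)(C)[O:1][C:5]#[N:8]>>COC[C@@H:3]([CH:6]=[C:9](C)C)[N:8]=[C:5]=[O:1]`. As drawn, from left to right, this step is a [3,3]-sigmatropic rearrangement of an allylic cyanate or thiocyanate to an isocyanate or isothiocyanate.

Now compare the two sides, atom by atom. N8-C3 forms, and O1-C9 breaks. C9-C6 rises to a double bond and C6-C3 drops to a single bond, so the double bond has moved one place along the chain, from C3 and C6 to C6 and C9. C5-O1 rises to a double bond. N8-C5 is drawn as a triple bond on the left and as a double bond on the right. C9 keeps its two methyl groups, and C5 now sits between N8 and O1 in the isocyanate group. On the right, C3 is drawn as a stereocentre, with N8, the methoxymethyl group, C6 and one hydrogen around it. Follow the atoms round and you close a ring of six: O1, C5, N8, C3, C6, C9. That ring is what the reacting atoms form at the transition state.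

Some things stay open, and we take each as a question on the way. For the numbers from here on, the level is B3LYP-D3(BJ)/def2-SVP in the gas phase, the energies are given in electronic energy and a barrier is counted from the minimum at the reactant end of the path, unless something else is named. And one word on language: by bond order is meant the Wiberg bond order in the IAO basis.

Walk with me along the path now, and keep your eye on N8-C3 and O1-C9. At 2% of the stretch of the path in which the bonds change, the electronic energy at B3LYP-D3(BJ)/def2-SVP in the gas phase is 5.7 kcal/mol above the minimum at the reactant end of the path, with N8-C3 at 2.92 Å (bond order 0.02), O1-C9 at 1.60 Å (0.70).

Where does the transition state lie? The transition state comes at 36% of the stretch of the path in which the bonds change. How high is it? The calculation finds a barrier that comes to 10.7 kcal/mol above the minimum at the reactant end of the path, in electronic energy at B3LYP-D3(BJ)/def2-SVP in the gas phase. Beside it stands a barrier that comes to 16.3 kcal/mol above the minimum at the reactant end of the path, in electronic energy at ωB97M-V/def2-TZVP//B3LYP-D3(BJ)/def2-SVP in the gas phase. How far along are the bonds at that saddle point? At the transition state the two forming and breaking bonds stand, on average, at 41% of their change in bond order; under 40% counts as early and over 60% as late, so it is central; the per cent of the stretch measures something else, the place on the way.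

Do O1-C9 and N8-C3 change together or one after the other? Along the path O1-C9 changes before N8-C3. Where does each of the two reach the middle of its change? O1-C9 reaches half of its change at 24% of the stretch of the path in which the bonds change, and N8-C3 reaches half of its change at 72% of that stretch. Along the path the bonds change in one stage.

Now look at N8-C3 and O1-C9 once more. At 99% of the stretch of the path in which the bonds change, the electronic energy at B3LYP-D3(BJ)/def2-SVP in the gas phase is 13.9 kcal/mol below the minimum at the reactant end of the path, with N8-C3 at 1.55 Å (bond order 0.86), O1-C9 at 2.76 Å (0.01). At 99% of that stretch the path is not yet at its end: the energy there lies 12.2 kcal/mol above the minimum at the product end of the path. The step has a reaction energy of -26.1 kcal/mol between the minima at the two ends of the path, in electronic energy at B3LYP-D3(BJ)/def2-SVP in the gas phase.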